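How high is the barrier for the step below, and what does its transition state look like?

Let us start with what the forecaster could see, and what it could not. It had the drawn structures, the bonds that change and the question, and it had no computed number at all. This is the step it looked at: `Br[C:9]#[N+:7][O-:8].O=C(OCc1ccccc1)[CH:5]=[CH2:6]>>O=C(OCc1ccccc1)[C@H:5]1[C:9](Br)=[N:7][O:8][CH2:6]1`. The step drawn here, read from left to right, is a 1,3-dipolar cycloaddition of a nitrile oxide to an alkene. Partner A is `[O-:8][N+:7]#[C:9]Br`, which bears N7, O8 and C9, and partner B is `[CH2:6]=[CH:5]C(=O)OCc1ccccc1`, which bears C5 and C6.

Now read the drawing atom by atom. In partner A, C9 carries the bromine and is triply bonded to N7, and N7 carries O8. In partner B, C5 carries the ester group and is doubly bonded to the methylene end, C6. The new bonds are C9-C5 and O8-C6, while C5-C6 drops to a single bond and C9-N7 drops to a double bond. The product has a ring of five atoms: C5, C9, N7, O8 and C6.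

So what might one forecast from the drawing alone? The forecaster reasoned that the ester group would leave the double bond electron-poor, so that the main orbital interaction should be donation from partner A into partner B. It expected the accepting orbital of partner B to be largest at C6. It mistakenly expected the donor orbital of partner A to be largest at C9, though in a nitrile oxide that orbital is largest at the oxygen. From that mistaken premise, the forecaster judged that pairing C9 with C5 and O8 with C6 would be the less well matched choice. The forecaster expected extra cost from that supposed mismatch in its barrier, counted from the complex of the two partners.

For the geometry, the forecaster reasoned that O8 should gain some strength in its contact with C6, the carbon with the larger accepting coefficient. It still expected O8-C6 to be the longer of the two forming distances, since a forming carbon-oxygen bond should be weaker and longer. The forecaster pictured a transition state that would be central along the path.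

Now we can turn to the calculation. Unless something else is named, an energy here is an electronic energy at ωB97M-V/def2-TZVP on geometries from B3LYP-D3(BJ)/def2-SVP in the gas phase and a barrier is counted from the complex of the two partners. Start with the overall course: the path runs in one stage. For the climb itself, the calculation gives a barrier of 13.1 kcal/mol above the complex of the two partners, in electronic energy at ωB97M-V/def2-TZVP//B3LYP-D3(BJ)/def2-SVP in the gas phase. The blind forecast of 16.0 kcal/mol for the barrier in electronic energy above the complex of the two partners at ωB97M-V/def2-TZVP//B3LYP-D3(BJ)/def2-SVP in the gas phase turned out 2.9 kcal/mol too high.

What does it take to bring the two partners into shape? The electronic distortion energy of partner A at B3LYP-D3(BJ)/def2-SVP in the gas phase, 15.3 kcal/mol, is larger than that of partner B, 3.3 kcal/mol. The same analysis has an electronic interaction energy of -17.4 kcal/mol between the two distorted partners at the transition state at B3LYP-D3(BJ)/def2-SVP in the gas phase. For the whole step there is a reaction energy that comes to -48.5 kcal/mol between the minima at the two ends of the path, in electronic energy at ωB97M-V/def2-TZVP//B3LYP-D3(BJ)/def2-SVP in the gas phase.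

Next comes the geometry of the saddle point. The optimised structure has C9-C5 measuring 2.30 Å at the transition state. The forecast of 2.25 Å for C9-C5 turned out 0.05 Å too short, which counts as a hit. The second gap is O8-C6 measuring 2.23 Å. The forecast of 2.35 Å for O8-C6 turned out 0.12 Å too long, which counts as a hit. But the guess that O8-C6 would be the longer of the two forming distances does not hold. The finished ring has C9-C5 measuring 1.52 Å at the product end of the path and O8-C6 measuring 1.45 Å.

Lengths are one measure, and the electrons give another. By bond order is meant the Wiberg bond order in the IAO basis, by charge the IAO charge, at B3LYP-D3(BJ)/def2-SVP. The saddle point shows C9-C5 with a bond order of 0.24 at the transition state and O8-C6 with a bond order of 0.26. Among the bonds already present stand C5-C6 with a bond order of 1.61, C9-N7 with a bond order of 2.08 and O8-N7 with a bond order of 1.41. How far have the two forming bonds come? C9-C5 has covered 25% of the way to its product bond order, and O8-C6 has covered 27% of the way to its product bond order. O8-C6 and C9-C5 are about equally far along at the transition state, and the calculation adds a synchronicity of 0.96 at the transition state. On average the two forming bonds stand at 26% of their change in bond order at the transition state. As for where the saddle point sits on the path, the blind forecast that the transition state would be central does not hold: this is an early transition state.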